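In `O=[C:2]=[O:1].[H]/N=[C:7](/C=C)[OH:4]>>[H]/N=[C:7](/C=C)[O:1][C:2](=O)[OH:4]` C7 bears a hydroxyl group through O4, a doubly bonded nitrogen with one hydrogen on it, and a vinyl group, while C2 is the central carbon of carbon dioxide, doubly bonded to O1 and to a further oxygen.

In this step two carbon-oxygen bonds form, a carbon-oxygen bond breaks and a carbon-oxygen double bond becomes a single bond; the steps of its class, steps that start from two molecules, taken from a public data set and computed anew, all share this pattern of bonds between the same elements. For the class it counts which bonds change and which of them share an atom, nothing else in the molecules; no member has more than 10 non-hydrogen atoms.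

Which atoms take part? Four do: C2 and O1 from carbon dioxide, C7 and O4 from the other molecule.

What happens to O4? This oxygen changes its carbon partner and takes its hydrogen along: C2-O4 forms and C7-O4 breaks.

What happens to O1? This oxygen gains a carbon partner: C7-O1 forms, and C2-O1 drops to a single bond.

What do these four atoms make at the saddle point? There the reacting atoms form a ring of four atoms, in which C2 and C7 are linked through O1 on one side and through O4 on the other.

What is new in the product? O1 now bridges C7 and C2, and C2 bears the hydroxyl group through O4 beside its one remaining double-bonded oxygen.

On geometries from B3LYP-D3(BJ)/def2-SVP throughout: electronic energies in the gas phase, with barriers from the separated molecules.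

The barrier of this step: 58.4 kcal/mol at B3LYP/def2-SVP; 54.6 kcal/mol at B3LYP-D3(BJ)/def2-SVP; the move, -3.8 kcal/mol. That move has a median of -4.5 kcal/mol in its class (102 steps computed alike) and runs from -6.0 kcal/mol to -3.7 kcal/mol in eight of ten: this step lies inside that span. In eight of ten or more of these steps the class's median, added to the barrier at B3LYP/def2-SVP, gave the barrier at B3LYP-D3(BJ)/def2-SVP to within 1.5 kcal/mol: on a next step of the class computed alike allow for that much. This step's own barriers, 58.4 kcal/mol at B3LYP/def2-SVP and 54.6 kcal/mol at B3LYP-D3(BJ)/def2-SVP, differ by 3.8 kcal/mol; the class's median added gives a sum of 53.9 kcal/mol, 0.7 kcal/mol away: within the allowance. This step belongs to the 102 steps counted.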